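Which bonds change in the step `CC(=O)[N-:8][N+:3](C)=[CH2:7].CO/[CH:2]=[CH:9]/C>>CO[C@H:2]1[N:8](C(C)=O)[N:3](C)[CH2:7][C@@H:9]1C`, and what sits at each reacting atom as drawn?

Two bonds form, C7-C9 and N8-C2. C7-N3 drops to a single bond, and C9-C2 drops to a single bond. As drawn, from left to right, this step is a 1,3-dipolar cycloaddition of an azomethine imine to an alkene.

One reactant, `[CH2:7]=[N+:3](C)[N-:8]C(C)=O`, is a chain of three atoms. C7 is a methylene end, double-bonded to N3, and N3 carries a methyl group and the formal positive charge. N3 is bonded to N8, which carries an acetyl group and the formal negative charge. The other reactant, `C/[CH:9]=[CH:2]/OC`, is an alkene drawn with its two substituents trans: C2 bears a methoxy group and one hydrogen, and C9 bears a methyl group and one hydrogen. The product, `CO[C@@H:2]1[C@@H:9](C)[CH2:7][N:3](C)[N:8]1C(C)=O`, is a pyrazolidine, a five-membered ring that contains C2, N8, N3, C7 and C9, and it has no formal charges. In this ring C2 stands between N8 and C9, and C7 is a methylene group between N3 and C9. C2 and C9 are stereocentres in the product, each drawn with a defined configuration.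

By reaction energy is meant the difference between the separate, relaxed molecules of the two sides; one set of geometries, optimised at B3LYP-D3(BJ)/def2-SVP, serves both levels; the energies are electronic, in the gas phase. The reaction energy of this step is -49.2 kcal/mol at M06-2X/def2-TZVP, -52.5 kcal/mol at ωB97M-V/def2-TZVP; that is a shift of -3.3 kcal/mol. In this class, with 238 steps counted, the same change of level shifts the reaction energy by -2.9 kcal/mol in the median, by -3.4 kcal/mol to -2.3 kcal/mol in eight of ten; this step is among those counted and lies inside that span. For a further step in this class, its reaction energy at M06-2X/def2-TZVP less 2.9 kcal/mol stands for the one at ωB97M-V/def2-TZVP, usually to within 0.6 kcal/mol (how far that span reaches from its median); that margin is on the change of level alone. This step by the rule: -49.2 kcal/mol less 2.9 kcal/mol comes to -52.1 kcal/mol, where ωB97M-V/def2-TZVP gives -52.5 kcal/mol, 0.4 kcal/mol away, inside the margin.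

How often such an estimate holds was counted on some computed cases of the class; for further cases it may hold less often.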